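The structure under discussion is `c1(cccc(c1)-c1c2c([nH]c1)nc[n:6][c:1]2[N:5]1[CH2:9][CH2:8][C:7]([CH2:4][CH2:2]1)([CH3:3])[OH:10])Cl`. From the chlorine at one end, the path enters a benzene ring and leaves it at the carbon meta to chlorine, reaching a pyrrole ring fused to a pyrimidine ring. The pyrrole carbon that holds the benzene ring lies one fusion carbon away from C1, a pyrimidine carbon bonded to N6 and to N5. N5 is the nitrogen of a piperidine ring, which runs N5-C2-C4-C7-C8-C9 and returns to N5. C7, across the ring from N5, carries methyl C3 and hydroxyl O10. The moving part is this whole ring, C4-C2-N5-C9-C8-C7. The motion is a piperidine ring moving out of its chair. The ring begins as a chair and finishes as a twist-boat. The chair is the one in which C3 on C7 is equatorial and O10 on C7 is axial. Whether this chair is the lower of the two was not computed. The neural network potential OrbMol v2 produced coordinates and energies.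

The forecaster took the familiar cost of a saturated ring moving out of its chair as the baseline, with a half-chair-like barrier and a twist-boat well above the start. N5 was bonded to an electron-poor pyrimidine carbon, C1, and shared its lone pair with it, so the forecaster judged it flattened and already partly suited in its torsions to the twisting path. With shorter, softer carbon-nitrogen bonds in the ring as well, that was taken to trim both the barrier and the end point a little. The chlorophenyl group beside the attachment point was seen forcing the piperidine to turn out of the heteroaromatic plane, a strain already present in the chair and changing little, so it counted as almost neutral, with some added resistance at the transition state as the carbons bonded to N5 swung. At C7, the forecaster weighed relief of the mild syn-axial contacts of hydroxyl O10 against new gauche contacts around a quaternary centre and let the two roughly cancel. The hydroxyl hydrogen was also allowed to lean toward the ring nitrogen side, for a small stabilisation in the twist-boat, and the forecaster settled on a barrier a little below that of cyclohexane and an end point well above the start.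

The calculation then followed the ring along this path. Counting starts at the first minimum, in gas-phase electronic energy. The ring crosses a 10.4 kcal/mol barrier. The path was traced from a single starting conformer. The guess for the barrier, 9.5 kcal/mol, came out 0.9 kcal/mol too low. The second minimum sits 4.0 kcal/mol above the first. For end minus start the forecast stood at 4.5 kcal/mol, 0.5 kcal/mol too high. The twist-boat faces a return barrier of 6.4 kcal/mol. The total pucker of the ring is 0.56 Å in the chair, 0.58 Å at the transition state and 0.78 Å in the twist-boat. The potential mimics ωB97M-V in def2-TZVPD. Two further readings follow the link between the ring and the pyrimidine. The sum of the three bond angles at N5 reads 359° in the transition structure, against about 350° in the chair and about 355° in the twist-boat. The twist about N5-C1 (zero when flat) is about 25° at the transition state. This is the first leg of a ring inversion; the way on to the other chair was not computed.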